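`CC[C:6]#[N+:3][N-:9]C.CC(=O)[C:5](C)=[CH2:2]>>CC[C:6]1=[N:3][N:9](C)[CH2:2][C@@:5]1(C)C(C)=O`

`CC[C:6]#[N+:3][N-:9]C.CCO[C:5](C)=[CH2:2]>>CCO[C@:5]1(C)[C:6](CC)=[N:3][N:9](C)[CH2:2]1`

The two reactions shown share their class: either one, taken from left to right as drawn, is a 1,3-dipolar cycloaddition of a nitrile imine to an alkene.

In both the acetyl member and the ethoxy member, the left-hand side holds one and the same nitrile imine, with an ethyl group on C6, a methyl group on N9, a positive formal charge on N3 and a negative one on N9. Beside it stands an alkene whose methylene end is C2 and whose other end, C5, carries a methyl group. Each right-hand side is a single molecule with a ring of five atoms, in the sequence C6, N3, N9, C2, C5. It has two bonds that the left-hand side has not: C6-C5 and N9-C2. No pair of labelled atoms loses its bond altogether; C5-C2 drops to a single bond, C6-N3 is drawn triple on the left and double on the right, and the formal charges are gone. The one group that is changed is the remaining substituent on C5: the acetyl group in the acetyl member, joined through its carbonyl carbon, and the ethoxy group in the ethoxy member, joined through its oxygen. On each side it sits on an atom whose bonds change: on the left on the alkene carbon C5, on the right on the ring carbon C5, which holds C6-C5 and C5-C2.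

A difference of 1.0 kcal/mol or less is too close to call; above that, the lower reaction energy is the more negative or less positive one; for both members the reaction energy is taken between the separate, relaxed molecules of the two sides, right-hand side less left-hand side; the level B3LYP-D3(BJ)/def2-SVP and electronic energy are common to the four reaction energies; in the solvent model no structure is relaxed again: reactants and products stand as optimised in the gas phase.

Taken in the gas phase, the reaction energy is -63.2 kcal/mol in the acetyl member's case and -58.8 kcal/mol in the ethoxy member's: a difference of 4.4 kcal/mol, and the acetyl member lies lower.

For the reaction energy in a conductor-like polarizable continuum model of toluene the calculation returns -62.0 kcal/mol for the acetyl member and -57.8 kcal/mol for the ethoxy member: a difference of 4.2 kcal/mol, and the acetyl member lies lower.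

On paper, the ethoxy member's reaction forwards and the acetyl member's backwards add up to an exchange, whose energy is the ethoxy member's reaction energy less the acetyl member's.

Putting the conductor-like model of toluene in place of the gas phase shifts the acetyl member's reaction energy by +1.2 kcal/mol and the ethoxy member's by +1.0 kcal/mol: the difference goes from +4.4 kcal/mol to +4.2 kcal/mol, a change of 0.2 kcal/mol.

The count for this class covers 178 pairs built from 213 reactions: the median shift of a reaction energy is 0.7 kcal/mol in size, the median change of a difference 0.4 kcal/mol; eight in ten differences change by 0.6 kcal/mol or less; for the 123 pairs that can be ranked in the gas phase, the ranking in the conductor-like model of toluene is the same in 114, reversed in none and too close to call in 9; this pair is one of the pairs counted for the class.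

For one more pair from the class, the difference in the gas phase is kept as the estimate in the conductor-like model of toluene, with 0.6 kcal/mol either way covering eight cases out of ten; of the 123 ranked pairs the ranking survives in 114; single reaction energies are shifted more, but less than twice as much: 0.7 kcal/mol against 0.4 kcal/mol in the median; the accuracy of the continuum model is not what these counts test.

This pair's own difference changes by 0.2 kcal/mol between the two settings, within the rule's 0.6 kcal/mol; the ranking is the same both times: the acetyl member lies lower in the gas phase and in the conductor-like model of toluene.

How often such an estimate holds was counted on some computed cases of the class; for further cases it may hold less often.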